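`C[Si](C)(C)/[CH:2]=[CH:6]/[CH2:8][B:7](F)F>>C[Si](C)(C)[C@H:2]([CH:6]=[CH2:8])[B:7](F)F`

`CO/[CH:2]=[CH:6]/[CH2:8][B:7](F)F>>CO[C@@H:2]([CH:6]=[CH2:8])[B:7](F)F`

The two reactions shown share their class: either one, taken from left to right as drawn, is a 1,3-borotropic shift of an allylboron compound.

One swap separates the two: the group on C2 is bonded through silicon in the trimethylsilyl member, as a trimethylsilyl group, and through oxygen in the methoxy member, as a methoxy group. Everything in the next few lines goes for both members. Left-hand side: a chain C2, C6, C8 with a double bond between C2 and C6, and a difluoroboryl group, boron B7, on the methylene carbon C8. C2 carries one hydrogen and the swapped group. Right-hand side: a vinyl group, its terminal methylene carbon being C8 and its inner carbon C6, hangs on C2, and C2 now carries B7 as well. B7-C2 is the new bond, absent on the left-hand side. B7-C8 is lost. C6-C2 drops to a single bond. C8-C6 rises to a double bond. Position of the swapped group, left-hand side: directly on C2, an atom whose bonds change, and two bonds from C8. Right-hand side: still directly on C2, now sharing that carbon with B7.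

The structures of reactants and products were optimised once, at B3LYP-D3(BJ)/def2-SVP, and their harmonic frequencies come from that level too; lower means further towards the negative; at 1.0 kcal/mol or less apart, two reaction energies are too close to call; only the kind of energy changes; level and medium stay B3LYP-D3(BJ)/def2-SVP and the gas phase; one definition serves both members: right-hand side less left-hand side, taken between the reactant and the product, each at its lowest located minimum; each free energy is that of ideal gases at 1 atm and 298.15 K. The reaction energies in electronic energy are -4.5 kcal/mol (the trimethylsilyl member) and 9.1 kcal/mol (the methoxy member); the difference comes to 13.6 kcal/mol, and the lower value belongs to the trimethylsilyl member. The trimethylsilyl member has a reaction energy of -2.7 kcal/mol in free energy, the methoxy member one of 9.0 kcal/mol; the difference comes to 11.7 kcal/mol, and the lower value belongs to the trimethylsilyl member. The difference, the methoxy member's reaction energy less the trimethylsilyl member's, is itself a reaction energy: that of a formal exchange, the methoxy member's reaction run forwards and the trimethylsilyl member's run backwards. From electronic energy to free energy, +1.8 kcal/mol is the shift of the trimethylsilyl member's reaction energy and -0.1 kcal/mol that of the methoxy member's: the difference goes from +13.6 kcal/mol to +11.7 kcal/mol, a change of 1.9 kcal/mol. For 88 pairs from 89 reactions of the class, by size, reaction energies shift by 0.7 kcal/mol in the median and differences change by 1.5 kcal/mol; eight in ten differences change by no more than 2.0 kcal/mol; a lower member can be named in electronic energy in 69 pairs: in free energy the same member is lower in 63, the other in none, and the call is too close in 6; this pair was itself counted. For a pair of the class that was not counted, carry the difference in electronic energy over unchanged; eight times out of ten the difference in free energy lies within 2.0 kcal/mol of that; of the 69 ranked pairs the ranking survives in 63; here the difference is no steadier than a single reaction energy, whose median shift is 0.7 kcal/mol against 1.5 kcal/mol; agreement between the two settings is counted; the accuracy of the harmonic treatment is a separate matter. Carried over unchanged, this pair's difference would be off by 1.9 kcal/mol, within the 2.0 kcal/mol allowed; and the trimethylsilyl member keeps the lower reaction energy from electronic energy to free energy.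

How often such an estimate holds was counted on some computed cases of the class; for further cases it may hold less often.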